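`O=[S@@:2]1[CH2:3][CH:1]=[CH:9][C@H:7](Cc2ccccc2)[O:4]1>>O=[S:2]=[O:4].c1ccc(C/[CH:7]=[CH:9]\[CH:1]=[CH2:3])cc1`

`O=[N+]([O-])c1cccc([C@H:7]2[CH:9]=[CH:1][CH2:3][S@@:2](=O)[O:4]2)c1>>O=[N+]([O-])c1cccc(/[CH:7]=[CH:9]\[CH:1]=[CH2:3])c1.O=[S:2]=[O:4]`

The two reactions drawn here belong to one class: read from left to right, each is a retro-hetero-Diels-Alder loss of sulfur dioxide from a sultine to a diene.

Only one thing differs between the two drawings: the group on C7. The benzyl member has a benzyl group there, with a methylene carbon between C7 and an unsubstituted phenyl ring. The 3-nitrophenyl member has its phenyl ring bonded straight to C7, and that ring carries a nitro group at the meta position.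

The rest of the starting molecule is the same in both. Walking round the ring gives six atoms: S2, C3, C1, C9, C7 and O4. S2 is bonded to O4 in the ring and carries a second oxygen outside it through a double bond. C3 is a methylene, and C1 and C9 share the one carbon-carbon double bond of the ring. C7 bears one hydrogen and the varied group, and it is bonded to O4.

In both reactions C3-S2 breaks and C7-O4 breaks, which opens the ring in two places. C3-C1 rises to a double bond, C9-C7 rises to a double bond, C1-C9 drops to a single bond, and O4-S2 rises to a double bond. The varied group stands directly on C7, one end of a breaking bond. The nitro group stands on the phenyl ring, away from the reacting atoms.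

Each reaction gives two products: sulfur dioxide, built from S2, O4 and the outer oxygen, and an open-chain diene running C3, C1, C9, C7. The diene has a methylene end at C3 and keeps the benzyl or 3-nitrophenyl group on C7.

A barrier means, for both members, the height above the reactant at its lowest located minimum; the numbers compared are electronic energies in the gas phase; a gap is called only where it is larger than 1.0 kcal/mol; one set of geometries, from B3LYP-D3(BJ)/def2-SVP, serves both levels. The members are compared by their exo transition states, and the endo ones are left out.

For the benzyl member the barrier at B3LYP-D3(BJ)/def2-SVP is 25.9 kcal/mol, for the 3-nitrophenyl member it is 20.3 kcal/mol, a gap of 5.6 kcal/mol with the 3-nitrophenyl member as the lower.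

The barriers at ωB97M-V/def2-TZVP are 31.5 kcal/mol for the benzyl member and 26.8 kcal/mol for the 3-nitrophenyl member: the two lie 4.7 kcal/mol apart, and the 3-nitrophenyl member has the lower barrier.

Between B3LYP-D3(BJ)/def2-SVP and ωB97M-V/def2-TZVP the two barriers move by +5.6 kcal/mol (the benzyl member) and +6.5 kcal/mol (the 3-nitrophenyl member); taken as the 3-nitrophenyl member's barrier less the benzyl member's, the gap is -5.6 kcal/mol at B3LYP-D3(BJ)/def2-SVP and -4.7 kcal/mol at ωB97M-V/def2-TZVP, a move of 0.9 kcal/mol.

Across 240 counted pairs of 221 reactions in this class, by size, the median move is 5.6 kcal/mol for a barrier and 0.4 kcal/mol for a gap, and eight gaps of ten move by 1.2 kcal/mol or less; where the gap is called at B3LYP-D3(BJ)/def2-SVP, in 117 pairs, the order holds at ωB97M-V/def2-TZVP in 87, turns in 1 and is too close to call in 29; this pair is one of those counted.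

Turning to a further pair of the class, the gap at B3LYP-D3(BJ)/def2-SVP stands for the gap at ωB97M-V/def2-TZVP, give or take 1.2 kcal/mol in eight cases of ten; a barrier by itself moves by 5.6 kcal/mol in the median, at least twice as far as a gap (0.4 kcal/mol); none of these numbers says how accurate either level is.

Here the gap moves by 0.9 kcal/mol, which is within the allowance of 1.2 kcal/mol; the order of the two holds, with the 3-nitrophenyl member the lower at B3LYP-D3(BJ)/def2-SVP as at ωB97M-V/def2-TZVP.

How often such an estimate holds was counted on some computed cases of the class; for further cases it may hold less often.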